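`C/[CH:5]=[N+:2](/C)[O-:4].N#C/[CH:9]=[CH:8]\C#N`

Five atoms make up the ring in which the bonds change. C5, N2 and O4 come from the dipole `C/[CH:5]=[N+:2](/C)[O-:4]`, and C8 and C9 come from the alkene `N#C/[CH:9]=[CH:8]\C#N`. N2 is the middle atom of the dipole, with C5 on one side and O4 on the other. It bears a methyl group and the formal positive charge, while O4 bears the formal negative charge. C5 bears the second methyl group and one hydrogen. C8 and C9 each bear one cyano group and one hydrogen.

Which bonds change? The drawn reaction gives the answer: `C/[CH:5]=[N+:2](/C)[O-:4].N#C/[CH:9]=[CH:8]\C#N>>C[C@@H:5]1[N:2](C)[O:4][C@H:8](C#N)[C@@H:9]1C#N`. Two bonds form, C5-C9 and O4-C8. C5-N2 drops to a single bond, and C9-C8 drops to a single bond as well. The methyl and cyano groups stay on the atoms that carried them. The drawn product has a ring of five atoms and carries no formal charge on N2 or O4.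

Do the two paths differ in their bonds? They do not: both start from the same two molecules and form the same two bonds. The fork lies in the name. The exo path ends at `C[C@H:5]1[C@@H:9](C#N)[C@@H:8](C#N)[O:4][N:2]1C`, and the endo path ends at `C[C@@H:5]1[C@@H:9](C#N)[C@@H:8](C#N)[O:4][N:2]1C`. Set side by side, these two products differ at one ring atom, C5, the carbon with the methyl group. The configuration at C5 is opposite, and those at C8 and C9 are the same. Three things are open: where each transition state stands on its path, what barrier each path has, and what sets the two transition states apart.

Where, between the two molecules and the finished ring, does each transition state stand? For the measure of how far a bond has changed, the bond orders are of Wiberg's kind, in the IAO basis, at B3LYP-D3(BJ)/def2-SVP. On that measure, the transition state is central in both paths.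

How high is each barrier? Both paths share their starting structures, the dipole and the alkene. The level is ωB97M-V/def2-TZVP//B3LYP-D3(BJ)/def2-SVP in the gas phase, the energies are given in electronic energy and a barrier is counted from the separated molecules, unless something else is named. In the calculation, going from the exo path to the endo path lowers the barrier in electronic energy above the separated molecules at ωB97M-V/def2-TZVP//B3LYP-D3(BJ)/def2-SVP in the gas phase by 1.8 kcal/mol, from 8.4 kcal/mol to 6.6 kcal/mol.

What does that say about the fork? Between the two names, the endo path is favoured over the exo path, of the paths computed.

Do the two transition states differ in the bonds that form? The place to look is at C5-C9 and O4-C8, at their lengths and at the progress of their bond orders. The two paths are about the same in the C5-C9 distance, the O4-C8 distance, the mean share of their change in bond order that the two forming bonds have made and the synchronicity, all at the transition state.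

Do the two products differ in energy? C5 is the one atom at which their structures part. The reaction energy in electronic energy between the separate, relaxed molecules of the two sides at ωB97M-V/def2-TZVP//B3LYP-D3(BJ)/def2-SVP in the gas phase on the exo path, -29.2 kcal/mol, and that on the endo path, -28.8 kcal/mol, are about the same.

And the barriers at the level of the geometries themselves? The barrier in electronic energy above the separated molecules at B3LYP-D3(BJ)/def2-SVP in the gas phase on the endo path, 1.8 kcal/mol, is lower than that on the exo path, 3.8 kcal/mol.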